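Bonds to make and break, read off `[CH:4]#[N+:7][CH2-:5].C[C:8](C)=[CH2:2]>>C[C:8]1(C)[CH:4]=[N:7][CH2:5][CH2:2]1`: C4-C8 and C5-C2 have to form, and nothing in the drawing breaks outright.

As drawn, from left to right, this step is a 1,3-dipolar cycloaddition of a nitrile ylide to an alkene.

Partners, then. The left-hand molecule, `[CH:4]#[N+:7][CH2-:5]`, is a chain of three heavy atoms: C4, N7 and C5. C4 carries one hydrogen and is tied to N7 by a triple bond. N7 carries the formal positive charge and has no hydrogen. C5 is a methylene carbon with the formal negative charge, joined to N7 by a single bond. The two formal charges cancel, so the molecule is neutral overall. The two outer atoms of the chain, C4 and C5, are the ones that take up new bonds.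

The alkene, `C[C:8](C)=[CH2:2]`, is isobutene. Its double bond runs from C8 to C2. C8 bears two methyl groups and no hydrogen, and C2 is a methylene end with two hydrogens. The methyl groups take no part in the bond changes and stay on C8.

The pairing as drawn: C4 joins the methyl-bearing C8, and C5 joins the methylene C2. C8-C2 drops to a single bond.

The product, `C[C:8]1(C)[CH:4]=[N:7][CH2:5][CH2:2]1`, is free of formal charges and has a new five-membered ring made of C8, C4, N7, C5 and C2, with a carbon-nitrogen double bond where the triple bond stood. C8 now bears its two methyl groups and two ring neighbours, C4 keeps its one hydrogen, and C5 and C2 stand side by side as ring methylene carbons.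

Counted from the separated molecules; in this class two molecules meet at the saddle point; all at B3LYP-D3(BJ)/def2-SVP, geometries and harmonic frequencies too, as ideal gases at 298.15 K and 1 atm each.

Added here are the changes in zero-point energy and thermal enthalpy and the entropy term, which is minus the temperature times the change in entropy.

This reaction's barrier: 7.8 kcal/mol in electronic energy, 20.6 kcal/mol in free energy; the correction is +12.8 kcal/mol.

Two molecules become one unit at the saddle point, so free motion turns into vibration: the entropy term alone comes to +12.0 kcal/mol.

Over 104 counted reactions of the class: a median of +13.2 kcal/mol, +12.6 kcal/mol to +13.8 kcal/mol for four in five; here it lies inside that range.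

What to try on a further reaction of the class: add 13.2 kcal/mol, allow a margin of 0.6 kcal/mol; at least four cases in five stayed inside that.

7.8 kcal/mol plus 13.2 kcal/mol makes 21.0 kcal/mol; computed: 20.6 kcal/mol; the gap, 0.4 kcal/mol, lies inside the margin.

How often such an estimate holds was counted on some computed cases of the class; for further cases it may hold less often.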